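`N[N:9]=[CH2:2].N[CH:7]=[O:8]`

Four atoms carry all the change in this step: C2, N9, C7 and O8, and at the saddle point they form a ring of four atoms. The starting materials are `N[N:9]=[CH2:2]` and `N[CH:7]=[O:8]`. The drawn structures show what has to happen. N9-C7 forms and C2-O8 forms. Within each molecule, C2-N9 drops to a single bond and C7-O8 drops to a single bond. The product is `N[N:9]1[CH:7](N)[O:8][CH2:2]1`, a saturated four-membered ring that keeps an amino group on its nitrogen and another on the carbon next to it.

For someone planning a synthesis, the number of interest is the height of the climb to that saddle point. A barrier is always a barrier at some level of theory. The saddle point and the minima on both sides were optimised at B3LYP-D3(BJ)/def2-SVP, and the other levels were then applied to those structures. How does the barrier respond when the dispersion term is taken away? How does it respond to a change of level to ωB97M-V/def2-TZVP?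

One convention comes ahead of any energy: what follows is electronic energy at B3LYP-D3(BJ)/def2-SVP in the gas phase wherever nothing else is named, with each barrier counted from the separated molecules.

Start with the dispersion term: at B3LYP-D3(BJ)/def2-SVP, in electronic energy, the D3(BJ) dispersion term lowers the barrier, counted from the separated molecules, by 3.6 kcal/mol. Then the change of level: going from B3LYP-D3(BJ)/def2-SVP to ωB97M-V/def2-TZVP//B3LYP-D3(BJ)/def2-SVP, in electronic energy in the gas phase, moves the barrier, counted from the separated molecules, by 0.8 kcal/mol, which counts as about the same.

Now the heights themselves, beginning with the level of the geometries. As computed, keeping the structures of the saddle point and of the minima on both sides as B3LYP-D3(BJ)/def2-SVP gave them, the barrier in electronic energy above the separated molecules in the gas phase is 52.9 kcal/mol at B3LYP-D3(BJ)/def2-SVP, 56.6 kcal/mol at B3LYP/def2-SVP and 52.1 kcal/mol at ωB97M-V/def2-TZVP.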